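`CC(C)[C:6]#[CH:9].C[B:3](Cl)[Cl:1]`

The bonds to be made are C9-B3 and C6-Cl1, and the bond to be broken is B3-Cl1, in the reaction `CC(C)[C:6]#[CH:9].C[B:3](Cl)[Cl:1]>>CC(C)/[C:6](=[CH:9]/[B:3](C)Cl)[Cl:1]`. The step drawn here, read from left to right, is a haloboration of an alkyne, boron and the halogen adding to one side over four centres. The alkyne is terminal: its triple bond joins C6, which carries an isopropyl group, to C9, which carries a hydrogen. The second molecule is methylboron dichloride: B3 bears a methyl group and two chlorine atoms, one of them Cl1. Boron attaches to the terminal carbon and chlorine to the internal one, and C9-C6 drops to a double bond. In the product B3, now with one chlorine and the methyl group, stands on C9, and Cl1 stands on C6, cis to B3 across the double bond. Barriers from the separated molecules, in electronic energy, in the gas phase, on geometries optimised at B3LYP-D3(BJ)/def2-SVP. The barrier of this step: 8.7 kcal/mol at B3LYP-D3(BJ)/def2-SVP; 12.5 kcal/mol at ωB97M-V/def2-TZVP; the move, +3.8 kcal/mol. For that change the class's median is +4.2 kcal/mol over 53 steps computed alike; eight of ten lie between +2.6 kcal/mol and +4.9 kcal/mol; this step lies inside that span. For a next step of this class computed alike, add the class's median to its barrier at B3LYP-D3(BJ)/def2-SVP and allow 1.6 kcal/mol either way for the barrier at ωB97M-V/def2-TZVP: it held in eight of ten or more of these steps. With nothing added this step's barriers at B3LYP-D3(BJ)/def2-SVP and at ωB97M-V/def2-TZVP lie 3.8 kcal/mol apart; the class's median added gives a sum of 12.9 kcal/mol, 0.4 kcal/mol away: within the allowance. This step is not among the 53 steps counted.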